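`C[C@:9](c1ccccc1)([CH2:4][CH:2]=[CH2:7])[CH:3]=[CH2:5]`

A: Start with the ring of six reacting atoms: C9, C3, C5, C7, C2, C4. In `C[C@:9](c1ccccc1)([CH2:4][CH:2]=[CH2:7])[CH:3]=[CH2:5]` the chain runs from C5 through C3, C9, C4 and C2 to C7, open between its two ends.
B: And C9 is the quaternary carbon, with the methyl and the phenyl group on it?
A: Yes. C9 bears both, along with the vinyl arm through C3 and the allyl arm through C4.
B: Which bonds must change to reach `C/[C:9](c1ccccc1)=[CH:3]\[CH2:5][CH2:7][CH:2]=[CH2:4]`?
A: C7-C5 forms, and C4-C9 breaks. C9-C3 rises to a double bond and C2-C4 rises to a double bond. C3-C5 drops to a single bond, and C7-C2 drops to a single bond.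
B: So one bond forms, one breaks, and both double bonds move over by one place. What shape does the saddle point take?
A: In the optimised saddle point the six reacting atoms form a ring in a chair.
B: Then the product has its new double bond beside the phenyl ring, which the reactant lacks. How high is the barrier, and what does the reaction release?
A: A word on conventions: what follows is electronic energy at B3LYP-D3(BJ)/def2-SVP in the gas phase wherever nothing else is named, with each barrier counted from the reactant at its lowest located minimum.
B: Fine. The barrier at the geometry's own level?
A: The calculation finds a 29.9 kcal/mol barrier in electronic energy above the reactant at its lowest located minimum at B3LYP-D3(BJ)/def2-SVP in the gas phase.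
B: And the two sides against each other?
A: The same optimised structures have a reaction energy in electronic energy between the separate, relaxed molecules of the two sides at B3LYP-D3(BJ)/def2-SVP in the gas phase that comes to -5.8 kcal/mol.
B: How does the number differ when other levels are put on these geometries as single points?
A: Take them by name. The single points yield a 35.3 kcal/mol barrier in electronic energy above the reactant at its lowest located minimum at M06-2X/def2-TZVP//B3LYP-D3(BJ)/def2-SVP in the gas phase.
B: The shift?
A: In electronic energy in the gas phase, the change from B3LYP-D3(BJ)/def2-SVP to M06-2X/def2-TZVP//B3LYP-D3(BJ)/def2-SVP raises the barrier, counted from the reactant at its lowest located minimum, by 5.4 kcal/mol.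
B: Its reaction energy?
A: Computed there is a reaction energy in electronic energy between the separate, relaxed molecules of the two sides at M06-2X/def2-TZVP//B3LYP-D3(BJ)/def2-SVP in the gas phase that comes to -4.0 kcal/mol.
B: Next.
A: For the same step there is a 38.4 kcal/mol barrier in electronic energy above the reactant at its lowest located minimum at ωB97M-V/def2-SVP//B3LYP-D3(BJ)/def2-SVP in the gas phase.
B: Against the geometry's own level?
A: In electronic energy in the gas phase, the change from B3LYP-D3(BJ)/def2-SVP to ωB97M-V/def2-SVP//B3LYP-D3(BJ)/def2-SVP raises the barrier, counted from the reactant at its lowest located minimum, by 8.5 kcal/mol.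
B: And the remaining one?
A: It comes out as a 37.7 kcal/mol barrier in electronic energy above the reactant at its lowest located minimum at ωB97X-D/def2-TZVP//B3LYP-D3(BJ)/def2-SVP in the gas phase.
B: Its shift?
A: In electronic energy in the gas phase, the change from B3LYP-D3(BJ)/def2-SVP to ωB97X-D/def2-TZVP//B3LYP-D3(BJ)/def2-SVP raises the barrier, counted from the reactant at its lowest located minimum, by 7.7 kcal/mol.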